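The bonds that form and break belong to this step at cobalt: `[CoH:4]<-1(<-[C-]#[O+])(<-[P:3](C)(C)C)(<-[CH:1](=[CH2:5]1)Cc1c(C(OC)=O)[n+](c2c(cc(C)c(C)c2)[n+]1[O-])[O-])<-[C-]#[O+]>>[Co:4](<-[C-]#[O+])([C@H:1]([CH3:5])Cc1c(C(OC)=O)[n+]([O-])c2cc(c(cc2[n+]1[O-])C)C)(<-[C-]#[O+])<-[P:3](C)(C)C`. C5-H4 forms while Co4-H4 and Co4-C5 turn into an agostic contact. In kind, the step is an insertion of an alkene into a cobalt-hydrogen bond that gives the branched alkyl. In the starting complex Co4 carries trimethylphosphine and two carbon monoxide ligands. Co4 also holds H4 and, side-on, the alkene C1-C5, whose C1 carries a methylene link to a quinoxaline dioxide ring with a methyl ester and methyl groups. The drawing leaves it out, but at the end H4 and C5 are still held by Co4, an agostic contact. A neural network potential named OrbMol v2 provided geometries and energies; OrbMol v2 aims to copy ωB97M-V/def2-TZVPD, and a small network taught at that level on similar steps corrected energies and geometries alike. At the start the alkene lies across the line from Co4 to H4, so its turn is part of the climb.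

The forecaster was given the structures, the type of step, the method and a remark on the start, but no number. The forecaster read the metal as a five-coordinate, closed-shell centre, with H4 and P3 on the axis and the alkene and carbonyls in the equatorial belt. It reasoned that the alkene had to turn about the metal before H4 could reach C5, and that this turn cost energy, as electrons returning from the metal to the alkene favoured the belt orientation. It judged that the strong donor P3 made the hydride richer and readier to migrate, while the carbonyls left the metal poor enough in electrons to activate the alkene for attack. It expected little crowding at the terminal C5, but reasoned that the heteroaryl-methyl arm left on C1 added strain near the phosphine and carbonyls, and it raised its barrier a little for that. It pictured the product as a four-coordinate, electron-deficient alkyl, held only by a weak agostic contact or a nearby oxide oxygen. Weighing a strong metal-hydrogen bond and the alkene hold against a crowded metal-carbon bond and a carbon-hydrogen bond, it expected a slightly uphill step. It also expected a fairly product-like saddle point, with Co4-H4 only modestly stretched and C5-H4 still long.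

At the start P3 stands opposite H4 on Co4, and at the end it stands beside H4. Barriers count from the starting form, as gas-phase electronic energy. The calculation found a climb of 9.0 kcal/mol to the saddle point. The barrier belongs to one starting conformer. The forecast of 12.0 kcal/mol for the barrier was 3.0 kcal/mol too high. The step ends 1.2 kcal/mol above its start, and the forecast of 3.0 kcal/mol for the end minus the start lay 1.8 kcal/mol too high.

How far has the hydrogen travelled at the top? C5-H4 moves from 1.67 Å at the top to 1.16 Å at the finish, and the guess of 1.70 Å for C5-H4 at the transition state was 0.03 Å too long. At the top Co4-H4 stands at 1.49 Å; it is 1.46 Å at the outset and 1.75 Å at the finish, and the forecast of 1.53 Å for Co4-H4 in the transition structure proved 0.04 Å too long. At the outset Co4-C5 is 2.06 Å, at the top 2.11 Å, at the finish 2.20 Å. Co4-C1 is 2.08 Å at the top and 1.95 Å at the finish, and C1-C5 passes from 1.39 Å through 1.40 Å at the top to 1.50 Å. Judged by Co4-H4, Co4-C5 and C1-C5, the saddle point comes earlier than the fairly product-like one that the forecaster expected. The angle Co4-H4-C5 measures 84° at the top.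

Four limits apply to this answer. The electronic energies contain no zero-point energy, and a hydrogen moves in this step. The complex was taken as a singlet at all three points. Forms with the ligands rearranged were not computed. No other reactive group of the molecule was tested.

The calculation did not choose which carbon ends on cobalt; the drawing set it.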